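`C[C:2](C)([CH3:9])[n:10]1c2ccc(-c3cnc(N)nc3)cc2[n:4][c:11]1-[c:5]1[cH:6]c(C#N)c[cH:3][c:12]1[C:7](=O)[NH:8]C`
`C[C@H]1COCC[C@@H]1Nc1n[c:23](C)[c:17]([N+:18]([O-])=[O:13])[c:16](-[n:20]2[c:14]([CH3:21])nc[cH:15]2)[n:22]1`

The part that moves in compound P is the single bond C11-C5, which links a five-membered ring to a six-membered ring: `C[C:2](C)([CH3:9])[n:10]1c2ccc(-c3cnc(N)nc3)cc2[n:4][c:11]1-[c:5]1[cH:6]c(C#N)c[cH:3][c:12]1[C:7](=O)[NH:8]C`. The part that moves in compound Q is the single bond N20-C16, and it too links a five-membered ring to a six-membered ring: `C[C@H]1COCC[C@@H]1Nc1n[c:23](C)[c:17]([N+:18]([O-])=[O:13])[c:16](-[n:20]2[c:14]([CH3:21])nc[cH:15]2)[n:22]1`. Each shows the passage of two joined aromatic rings through one plane.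

The drawings share a pattern at the axis: each five-membered ring holds two nitrogens, and each six-membered ring is aromatic. The axis atoms differ. In compound P the five-membered end is carbon C11, which sits between N10 and N4, and the other end is C5 of an all-carbon ring. In compound Q the five-membered end is nitrogen N20, and the other end is C16 of a ring containing N22 and an unlabelled nitrogen. The five-membered ring of compound P is fused to a benzene ring carrying an aminopyrimidine, whereas that of compound Q stands alone. Further out, compound P has a cyano group on the carbon beyond C6, and compound Q has a methyl group on C23 and an amine leading to a six-membered ring containing oxygen. More than the nearest groups differs between them.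

Take compound P first. Of the four atoms beside the axis of compound P, N10 bears a branched alkyl carbon, N4 is bare, C12 bears an acyl carbon and C6 bears a hydrogen. Going through the plane brings N10 of compound P past C6 and N4 past C12. The medium is the gas phase, the energy electronic, the zero the starting minimum. OrbMol v2 is a neural network potential trained on ωB97M-V/def2-TZVPD energies and forces; each barrier comes from one starting conformer only. The passage costs a climb of 18.4 kcal/mol to the saddle point for compound P, and the profile also contains a barrier of 16.0 kcal/mol for the way back of compound P. The end of compound P lies 2.4 kcal/mol above the start. At the transition state the angle between the two ring planes of compound P comes to 3°; it is about 75° in the form it leaves and about 80° in the form it reaches. The torsion N10-C11-C5-C12 of compound P is 178° at the transition state. At the transition state C11-C5 of compound P comes to 1.50 Å; it is 1.49 Å in the form it leaves and 1.49 Å in the form it reaches. H9···H6 of compound P at 1.97 Å is the closest contact on its side at the transition state. N4···C7 of compound P at 2.52 Å is the closest contact on its side at the transition state. The acyl carbon C7 belongs to an amide whose nitrogen N8 carries a methyl group. The group joined through C7-C12 of compound P turns along with it. C2 is the centre of a tertiary butyl group. The motion takes a turn about N10-C2 of compound P with it.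

Now take compound Q. Next to the axis of compound Q, C17 bears a nitro group, N22 is bare, C14 bears a methyl group and C15 bears a hydrogen. Going through the plane brings C14 of compound Q past N22 and C15 past C17. Its profile shows a barrier of 4.0 kcal/mol for compound Q. The two minima of compound Q lie 0.0 kcal/mol apart, too little to call one the lower. The angle between the two ring planes of compound Q is about 40° in the form it leaves, 2° at the transition state and about 40° in the form it reaches. The torsion angle C14-N20-C16-C17 of compound Q is -177° at the transition state. N20-C16 of compound Q stays at 1.40 Å throughout. At the transition state the angle C15-N20-C16 of compound Q comes to 128°; it is 126° in the form it leaves and 126° in the form it reaches. H21···N22 of compound Q at 2.60 Å is the closest contact on its side at the transition state. At the transition state H15···N18 of compound Q is down to 2.25 Å. The motion takes a turn about C17-N18 of compound Q with it.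

In each case one way over the top was computed, and others may exist. Set side by side, the two profiles give the answer. Compound P has the higher barrier, 14.4 kcal/mol above that of compound Q.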